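In `COC(=O)[c:9]1c(=O)o[cH:4][cH:6][cH:7]1`, C9 bears the ester group and stands between the ring carbonyl carbon and C7, while C4 bears one hydrogen and stands between the ring oxygen and C6. This pyrone ring holds six atoms, one of them oxygen. In `C/[CH:2]=[CH:3]/Cl`, C2 bears a methyl group and one hydrogen, and C3 bears a chlorine atom and one hydrogen. The product side has `COC(=O)[C@@:9]12C(=O)O[C@@H:4]([CH:6]=[CH:7]1)[C@H:3](Cl)[C@H:2]2C`. As drawn, from left to right, this step is a Diels-Alder reaction of a 2-pyrone with an alkene. Two bonds form: C9-C2 forms between the ester-bearing ring carbon and the methyl-bearing alkene carbon, and C4-C3 forms between the ring carbon attached to oxygen and the chlorine-bearing alkene carbon. C2-C3 drops to a single bond. In the pyrone ring, drawn with alternating double bonds, C9-C7 drops to a single bond, C6-C4 drops to a single bond, and C7-C6 rises to a double bond. The product is bicyclic, with C9 and C4 as its bridgeheads. Three bridges of two atoms each link them: the ring carbonyl carbon with the ring oxygen, C7 with C6, and C2 with C3. On the product side, C9 has four carbon neighbours: the ester carbon, the ring carbonyl carbon, C7 and C2. C4 has the ring oxygen, C6, C3 and one hydrogen as its neighbours. C9, C4, C3 and C2 are all stereocentres, each drawn with a defined configuration. The comparison is of electronic energies in the gas phase; both levels are run on one set of geometries, from B3LYP-D3(BJ)/def2-SVP; reaction energies are differences between the separate, relaxed molecules of the two sides. This step's reaction energy reads -25.6 kcal/mol at B3LYP-D3(BJ)/def2-SVP and -18.8 kcal/mol at B3LYP-D3(BJ)/def2-TZVP; the shift is +6.8 kcal/mol. In this class, with 317 steps counted, the median shift is +7.0 kcal/mol and eight of ten fall between +6.2 kcal/mol and +8.4 kcal/mol; among those counted, this step lies inside that span. Given a further step of the class, its reaction energy at B3LYP-D3(BJ)/def2-SVP plus 7.0 kcal/mol stands for the one at B3LYP-D3(BJ)/def2-TZVP, allowing 1.4 kcal/mol (how far the span above reaches from its median); the margin tells how well the one level can stand in for the other in this class, not how accurate either is. Applied to this step, the rule turns -25.6 kcal/mol into -18.6 kcal/mol (plus 7.0 kcal/mol); the calculation at B3LYP-D3(BJ)/def2-TZVP has -18.8 kcal/mol, a gap of 0.2 kcal/mol, inside the margin. On the same geometries the more reliable ωB97M-V/def2-TZVP gives this step a reaction energy of -31.5 kcal/mol.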